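`C[S@@:2]([CH2:6][CH3:4])=[N:8]S(=O)(=O)c1ccc(Br)cc1`

Take the sulfur atom S2 and ask what it carries. You find a methyl group, an ethyl group joined through C6, and a double bond to N8, and N8 bears a sulfonyl group with a para-bromophenyl ring on it. The ethyl group ends in C4, a methyl carbon, and H4 is one of its three hydrogens. The whole step as drawn is `C[S@@:2]([CH2:6][CH3:4])=[N:8]S(=O)(=O)c1ccc(Br)cc1>>[CH2:4]=[CH2:6].C[S:2][NH:8]S(=O)(=O)c1ccc(Br)cc1`.

As drawn, from left to right, this step is a syn elimination of a sulfilimine over five centres, the nitrogen taking the beta hydrogen, giving an alkene and a sulfenamide.

How many molecules do you count on each side? On the left stands one, the sulfilimine. On the right stand two: ethene, built from C4 and C6, and the sulfenamide, which holds S2, N8 and H4. Which bond is new on the right? H4-N8 forms, and N8 now carries a hydrogen that it lacks on the left. Which bonds are gone? H4-C4 breaks, and C6-S2 breaks, which parts the two carbons from the sulfur. What becomes of the bond between those carbons? Drawn single on the left, C4-C6 rises to a double bond in ethene. The sulfur-nitrogen bond is drawn double on the left and single on the right. And what sits on C4 and C6 besides? Hydrogens alone: neither carbon bears a substituent, and on the right each is a methylene end. On the left S2 is drawn as a stereocentre with its configuration specified; on the right S2 is a two-coordinate sulfur.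

Each reaction energy is the difference between the separate, relaxed molecules of the two sides: what the product side has, less what the reactant side has; energies, geometries and harmonic frequencies alike come from B3LYP-D3(BJ)/def2-SVP, gas phase; the class is one in which one molecule becomes two; free energies are for ideal gases at 298.15 K, each species at 1 atm. This step's reaction energy is 0.8 kcal/mol in electronic energy and -12.9 kcal/mol in free energy: a correction of -13.7 kcal/mol. -11.6 kcal/mol is the entropy term by itself: splitting one molecule into two trades vibration for translation and rotation; beside the entropy term stands -2.1 kcal/mol of zero-point energy and thermal enthalpy. Across all classes, over 8,144 computed steps in which one molecule becomes two (none larger than 24 non-hydrogen atoms), the corrections centre on a median of -15.1 kcal/mol, with four in five between -17.1 kcal/mol and -13.3 kcal/mol; for a step whose class is not counted, that gives: electronic reaction energy less 15.1 kcal/mol, margin 2.0 kcal/mol. That margin comes from the steps counted, most of which lose a small molecule, and does not hold for every class: many steps that split a molecule take off about 18 kcal/mol. For the 39 steps counted in this class alone the correction has a median of -14.2 kcal/mol and spans -15.4 kcal/mol to -13.5 kcal/mol in four cases of five; this step lies inside that range. Knowing the class sharpens the estimate: take 14.2 kcal/mol off the electronic reaction energy of a further step to reach the one in free energy, margin 1.2 kcal/mol (how far that range reaches from its median); such a margin covers the correction alone and says nothing of how accurate either reaction energy is. Worked on this step, the rule by the count of molecules gives -14.3 kcal/mol; computed: -12.9 kcal/mol; 1.4 kcal/mol apart, inside the count's margin of 2.0 kcal/mol. With the class known, 0.8 kcal/mol less 14.2 kcal/mol comes to -13.4 kcal/mol, which leaves 0.5 kcal/mol to the computed -12.9 kcal/mol, inside the class's margin of 1.2 kcal/mol; here the class's rule comes nearer.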